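`C[C:9]1(C)[N:3]=[N:5][C:7]2(CCCCC2)[S:6]1`

The ring of the reactant holds five atoms: C9, N3, N5, C7 and S6. C9 carries two methyl groups and is bonded to N3 and S6. C7 is the spiro carbon of a cyclohexane ring and is bonded to N5 and S6. N3 and N5 share a double bond, and S6 bridges the two substituted carbons. With labels, the step reads `C[C:9]1(C)[N:3]=[N:5][C:7]2(CCCCC2)[S:6]1>>C[C:9](C)=[S+:6][C-:7]1CCCCC1.[N:3]#[N:5]`. Two bonds break, C9-N3 and N5-C7, and N3 and N5 depart as dinitrogen. On the product side, C9-S6 rises to a double bond, S6 bears a formal positive charge and C7 a formal negative one. As drawn, from left to right, this step is a loss of dinitrogen from a 2,5-dihydro-1,3,4-thiadiazole to a reactive thiocarbonyl ylide, which goes on to a thiirane in the Barton-Kellogg olefination.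

From these structures the forecaster reasoned, mistakenly, that alkyl groups at both ends of the ylide should stabilise the charge there; that charge is negative, and alkyl groups tend to destabilise a carbanion. It also argued that opening the substituted ring should release energy held in the reactant. The forecaster concluded that both effects should keep the barrier down. The forecaster judged that the new nitrogen-nitrogen triple bond would supply the driving force. The high energy of a ylide with separated charge was thought to stand against it. The forecaster expected the balance to fall downhill, with the ylide below the ring but above ordinary closed-shell products.

How high is the climb to the saddle point? What follows is electronic energy at ωB97M-V/def2-TZVP on geometries from B3LYP-D3(BJ)/def2-SVP in the gas phase wherever nothing else is named, with each barrier counted from the reactant at its lowest located minimum. The calculation finds a 40.8 kcal/mol barrier in electronic energy above the reactant at its lowest located minimum at ωB97M-V/def2-TZVP//B3LYP-D3(BJ)/def2-SVP in the gas phase. The blind forecast of 27.0 kcal/mol for the barrier in electronic energy above the reactant at its lowest located minimum at ωB97M-V/def2-TZVP//B3LYP-D3(BJ)/def2-SVP in the gas phase came out 13.8 kcal/mol too low.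

The next variation leaves the structures untouched and changes only the method applied to them: with the saddle point and the minima on both sides kept as optimised at B3LYP-D3(BJ)/def2-SVP, the barrier in electronic energy above the reactant at its lowest located minimum in the gas phase comes to 36.3 kcal/mol at B3LYP-D3(BJ)/def2-SVP, 41.1 kcal/mol at M06-2X/6-311+G(d,p), 40.8 kcal/mol at ωB97X-D/def2-TZVP and 40.8 kcal/mol at ωB97M-V/def2-TZVP. Taken singly, set against B3LYP-D3(BJ)/def2-SVP, M06-2X/6-311+G(d,p)//B3LYP-D3(BJ)/def2-SVP raises the barrier, counted from the reactant at its lowest located minimum, by 4.8 kcal/mol, both in electronic energy in the gas phase. In the same manner, set against B3LYP-D3(BJ)/def2-SVP, ωB97X-D/def2-TZVP//B3LYP-D3(BJ)/def2-SVP raises the barrier, counted from the reactant at its lowest located minimum, by 4.5 kcal/mol, both in electronic energy in the gas phase.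

The last variation surrounds the molecules with a continuum. Going from the gas phase to a conductor-like polarizable continuum model of acetonitrile at B3LYP-D3(BJ)/def2-SVP, in electronic energy, raises the barrier, counted from the reactant at its lowest located minimum, by 1.4 kcal/mol. Going from the gas phase to the SMD (solvation model based on density) continuum model of acetonitrile at B3LYP-D3(BJ)/def2-SVP, in electronic energy, raises the barrier, counted from the reactant at its lowest located minimum, by 1.7 kcal/mol. Both models are applied to a second solvent as well: going from the gas phase to a conductor-like polarizable continuum model of toluene at B3LYP-D3(BJ)/def2-SVP, in electronic energy, moves the barrier, counted from the reactant at its lowest located minimum, by 0.8 kcal/mol, which counts as about the same, and going from the gas phase to the SMD (solvation model based on density) continuum model of toluene at B3LYP-D3(BJ)/def2-SVP, in electronic energy, moves the barrier, counted from the reactant at its lowest located minimum, by 1.0 kcal/mol, which counts as about the same.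

The step delivers the ylide and dinitrogen, and what remains to ask is where this pair lies against the ring. The path ends with a reaction energy in electronic energy between the minima at the two ends of the path at ωB97M-V/def2-TZVP//B3LYP-D3(BJ)/def2-SVP in the gas phase that comes to 13.7 kcal/mol. The starting method records a reaction energy in electronic energy between the minima at the two ends of the path at B3LYP-D3(BJ)/def2-SVP in the gas phase that comes to 14.9 kcal/mol. Full separation brings a reaction energy in electronic energy between the separate, relaxed molecules of the two sides at ωB97M-V/def2-TZVP//B3LYP-D3(BJ)/def2-SVP in the gas phase that comes to 17.6 kcal/mol. The blind forecast of -8.0 kcal/mol for the reaction energy in electronic energy between the separate, relaxed molecules of the two sides at ωB97M-V/def2-TZVP//B3LYP-D3(BJ)/def2-SVP in the gas phase came out 25.6 kcal/mol too low.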